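`O=[N+]([O-])c1ccc([C@H:6]2[CH2:1][CH:4]=[N:7]2)cc1`

A benzene ring with a nitro group in the para position sits on C6, which also bears one hydrogen and is the stereocentre of the four-membered ring. Next to C6 in that ring stand the methylene carbon C1 and the nitrogen N7. C4, joined to C1 and double-bonded to N7, carries one hydrogen. The step as drawn is `O=[N+]([O-])c1ccc([C@H:6]2[CH2:1][CH:4]=[N:7]2)cc1>>O=[N+]([O-])c1ccc(/[CH:6]=[N:7]/[CH:4]=[CH2:1])cc1`.

As drawn, from left to right, this step is a four-electron ring opening of a 1-azetine.

What must change in the bonds? C1-C6 breaks, and the ring is lost. C1-C4 rises to a double bond, N7-C6 rises to a double bond, and C4-N7 drops to a single bond. The substituted benzene ring stays on C6, and C1 ends as a methylene end of the open chain.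

At which level do these structures stand? The saddle point and the minima on both sides were optimised at B3LYP-D3(BJ)/def2-SVP, and every other level here is a single point on those geometries.

How high is the barrier at the geometry's own level? The level is B3LYP-D3(BJ)/def2-SVP in the gas phase and the energies are given in electronic energy, unless something else is named; a barrier is counted from the reactant at its lowest located minimum. The calculation gives a 26.7 kcal/mol barrier in electronic energy above the reactant at its lowest located minimum at B3LYP-D3(BJ)/def2-SVP in the gas phase.

What comes from the level that differs in its basis set alone? The single point there yields a 27.2 kcal/mol barrier in electronic energy above the reactant at its lowest located minimum at B3LYP-D3(BJ)/6-31G(d)//B3LYP-D3(BJ)/def2-SVP in the gas phase.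

And from the level that differs in both its functional and its basis set? That single point yields a 30.9 kcal/mol barrier in electronic energy above the reactant at its lowest located minimum at ωB97M-V/def2-TZVP//B3LYP-D3(BJ)/def2-SVP in the gas phase.

What of the energy of the whole step, from the ring to the open chain? At the geometry's own level the calculation arrives at a reaction energy in electronic energy between the separate, relaxed molecules of the two sides at B3LYP-D3(BJ)/def2-SVP in the gas phase that comes to -15.0 kcal/mol. The second level yields a reaction energy in electronic energy between the separate, relaxed molecules of the two sides at B3LYP-D3(BJ)/6-31G(d)//B3LYP-D3(BJ)/def2-SVP in the gas phase that comes to -13.4 kcal/mol. The third level yields a reaction energy in electronic energy between the separate, relaxed molecules of the two sides at ωB97M-V/def2-TZVP//B3LYP-D3(BJ)/def2-SVP in the gas phase that comes to -8.2 kcal/mol.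

How far does each single-point barrier stand from the barrier at the geometry's own level? For the second level, in electronic energy in the gas phase, the change from B3LYP-D3(BJ)/def2-SVP to B3LYP-D3(BJ)/6-31G(d)//B3LYP-D3(BJ)/def2-SVP moves the barrier, counted from the reactant at its lowest located minimum, by 0.6 kcal/mol, which counts as about the same. For the third level, in electronic energy in the gas phase, the change from B3LYP-D3(BJ)/def2-SVP to ωB97M-V/def2-TZVP//B3LYP-D3(BJ)/def2-SVP raises the barrier, counted from the reactant at its lowest located minimum, by 4.2 kcal/mol.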